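I start with what is drawn. The reactant is `Fc1cccc([CH2:5]/[CH:8]=[CH:2]\[CH:4]=[CH2:3])c1`. C5 is a carbon with two hydrogens, one of them H5, and it carries the aryl ring. That ring holds a fluorine meta to C5. Next to C5 stands C8, and C8 is doubly bonded to C2. C2 is singly bonded to C4, and C4 is doubly bonded to C3, a methylene end. So the chain holds a diene, joined to the ring through C5.

Now I read both sides of the reaction. H5 leaves C5 and lands on C3. I commit to that. H5-C5 breaks and H5-C3 forms. The carbon chain answers along its whole length. C5-C8 rises to a double bond. C8-C2 drops to a single bond. C2-C4 rises to a double bond. C4-C3 drops to a single bond. C3 ends as a methyl group.

Now the fork. Both paths start from this one reactant, and both change the same six bonds. What separates them is the product. The EZ-alkenes path ends at `[CH3:3]/[CH:4]=[CH:2]\[CH:8]=[CH:5]\c1cccc(F)c1`. The ZZ-alkenes path ends at `[CH3:3]/[CH:4]=[CH:2]\[CH:8]=[CH:5]/c1cccc(F)c1`. I compare the two drawings. In both, C2-C4 is a cis double bond, with C3 and C8 on one side. The difference sits at C5-C8. On the EZ-alkenes path, the aryl ring and C2 stand trans across that bond. On the ZZ-alkenes path, they stand cis. The fork comes down to where the aryl ring and the remaining hydrogen on C5 end up.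

The forecaster reasoned that the meta fluorine would do little at C5. It thought that the two paths would differ only in where the aryl ring stands at the transition state. The forecaster pictured C5 going planar in a cyclic arrangement, with one position inward and one outward. It reasoned that the outward group would end up trans to C2 and the inward group cis. That would put the aryl ring outward on the EZ-alkenes path and inward on the ZZ-alkenes path. The forecaster argued that an inward ring would have to tilt out of conjugation or press against the inner hydrogen of C3 and the hydrogen on C4. An outward ring should stay free and coplanar. The forecaster expected that the EZ-alkenes path would have the lower barrier, and it guessed a size for that gap from the usual cost of forcing a group inward.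

What follows is electronic energy at ωB97M-V/def2-TZVP on geometries from B3LYP-D3(BJ)/def2-SVP in the gas phase wherever nothing else is named, with each barrier counted from the reactant at its lowest located minimum. The blind forecast that the EZ-alkenes path would have the lower barrier holds: the barrier in electronic energy above the reactant at its lowest located minimum at ωB97M-V/def2-TZVP//B3LYP-D3(BJ)/def2-SVP in the gas phase on the EZ-alkenes path, 35.4 kcal/mol, is lower than that on the ZZ-alkenes path, 37.7 kcal/mol. On the size of the gap, the blind forecast of 3.0 kcal/mol for the gap by which the EZ-alkenes path would lie below the other, both barriers taken in electronic energy above the reactant at its lowest located minimum at ωB97M-V/def2-TZVP//B3LYP-D3(BJ)/def2-SVP in the gas phase, came out 0.7 kcal/mol too large, which counts as a hit.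

Now I set the two paths side by side from their common zero. The EZ-alkenes path is favoured over the ZZ-alkenes path, of the paths computed: the barrier in electronic energy above the reactant at its lowest located minimum at ωB97M-V/def2-TZVP//B3LYP-D3(BJ)/def2-SVP in the gas phase of the EZ-alkenes path lies 2.3 kcal/mol below that of the ZZ-alkenes path.

Next I go inside the two transition states. Bond orders are Wiberg bond orders in the IAO basis and charges are IAO charges, at B3LYP-D3(BJ)/def2-SVP. Where on the path do they stand? The transition state is central in both paths. Now H5 in transit on the EZ-alkenes path, between C5 and C3. H5-C5 and H5-C3 are about equally far along at the EZ-alkenes transition state. The same question goes to the other path. At the ZZ-alkenes transition state, H5-C5 and H5-C3 are about equally far along. I take the remaining features of the two saddle points in one view. The two paths are about the same in the mean share of their change in bond order that the two forming and breaking bonds have made, the charge on H5, the charge on C5, the charge on C3 and the synchronicity, all at the transition state.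

Now the two products, each against the reactant. The reaction energy in electronic energy between the separate, relaxed molecules of the two sides at ωB97M-V/def2-TZVP//B3LYP-D3(BJ)/def2-SVP in the gas phase on the EZ-alkenes path, -4.7 kcal/mol, is lower than that on the ZZ-alkenes path, -2.3 kcal/mol. One check remains, on the same pair of barriers in a second set of numbers. The barrier in electronic energy above the reactant at its lowest located minimum at B3LYP-D3(BJ)/def2-SVP in the gas phase on the ZZ-alkenes path, 33.4 kcal/mol, is higher than that on the EZ-alkenes path, 31.1 kcal/mol.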